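Which bonds have to be made and broken in `O=[C:9]=[CH:6]/[CH:1]=[C:5](/Cc1ccccc1)[CH:7]=[CH2:3]>>O=[C:9]1[CH2:3][CH:7]=[C:5](Cc2ccccc2)[CH:1]=[CH:6]1`, and what does its barrier come to?

As drawn, from left to right, this step is a six-electron ring closure of a dienylketene to a cyclohexa-2,4-dienone.

One new bond has to be made, C9-C3, and it joins the two ends of the open chain. No bond is broken outright: every other change is a change of order along the chain of carbons.

Let us read that chain from its ketene end. C9 carries the oxygen through a double bond and is joined to C6 through a second double bond, so C9 bears no hydrogen. C6 bears one hydrogen and is joined to C1 by a single bond. C1 also bears one hydrogen and is double-bonded to C5. C5 bears no hydrogen: it carries the benzyl group, a methylene linking it to an unsubstituted phenyl ring, and it is joined to C7 by a single bond. C7 bears one hydrogen and is double-bonded to C3, the methylene end of the chain with its two hydrogens. As drawn, C6 and C7 stand on the same side of the C1-C5 double bond, and the benzyl group stands across from C6.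

Now the changes of order. C9-C6 drops to a single bond, C1-C5 drops to a single bond, and C7-C3 drops to a single bond. C6-C1 rises to a double bond, and C5-C7 rises to a double bond. The carbon-oxygen double bond on C9 stays as drawn, and the benzyl group stays on C5.

What is new in the product is a six-membered carbon ring, closed by C9-C3: C9 is now a ring ketone carbon bonded to C3 and C6, and C3 is a ring methylene.

Both barriers count from the minimum at the reactant end of the path, at B3LYP-D3(BJ)/def2-SVP, with geometries and harmonic frequencies of that level, as an ideal gas at 298.15 K and 1 atm; in this class one molecule passes through the saddle point. The Gibbs free energy of activation is the electronic barrier plus the changes in zero-point energy and thermal enthalpy, plus the entropy term, which is minus the temperature times the change in entropy. The barrier goes from 7.1 kcal/mol in electronic energy to 8.1 kcal/mol in free energy: by +1.0 kcal/mol. One molecule keeps its translation and nearly all its rotation: the entropy term alone comes to +1.8 kcal/mol. 53 reactions of the class are counted: their median correction is +1.0 kcal/mol, and four of five run from +0.6 kcal/mol to +1.2 kcal/mol; here it lies inside that range. Among these reactions a correction of +1.0 kcal/mol brought the electronic barrier to the one in free energy, within a margin of 0.4 kcal/mol, in at least four cases in five. Here: 7.1 kcal/mol plus 1.0 kcal/mol makes 8.1 kcal/mol, against 8.1 kcal/mol computed: 0.0 kcal/mol apart, inside the margin.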